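In the reaction `c1cc([C:7](/[CH:4]=[CH:9]/COC[CH:8]=[CH2:3])=[CH2:1])ccn1>>c1cc([C:7]2=[CH:4][C@@H:9]3COC[C@H:8]3[CH2:3][CH2:1]2)ccn1`, a pyridine ring sits on C7, joined through the ring carbon opposite its nitrogen. C7 carries the methylene end C1 through a double bond and is tied by a single bond to C4, and C4 in turn is double-bonded to C9. C1, C7, C4 and C9 therefore make up a diene, with the pyridine ring on one of its two inner carbons; C4 bears a hydrogen and no other group. The outer carbon C9 bears one hydrogen and a methylene group, which leads to an ether oxygen. A second methylene group links that oxygen to C8, and C8 is double-bonded to C3, a methylene end, so the chain stops at a terminal alkene. Diene and alkene thus belong to one molecule, held by a tether of three atoms between C9 and C8: carbon, oxygen, carbon. The ends available for new bonds are C1 and C9 on the diene and C3 and C8 on the alkene. The product shows how they pair: C9 is bonded to C8, and C1 to C3. The carbons C1, C7, C4, C9, C8 and C3 now form a six-membered ring, whose one double bond stands between C4 and C7, and the pyridine ring stays on C7. The tether closes a second ring with C9 and C8, five-membered and holding the oxygen, and the two rings share the bond between those carbons. As drawn, C9 and C8 each carry one hydrogen and are the two stereocentres of the product. The whole change is an intramolecular Diels-Alder cycloaddition, and its transition state has the trans shape.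

No structure was relaxed in a solvent: each number there rests on single points at the gas-phase geometries and is set against the gas phase; energies are electronic, at B3LYP-D3(BJ)/def2-SVP, the barrier counted from the minimum at the reactant end of the path; 0.5 kcal/mol or less counts as about the same. For this cycloaddition the calculation finds a barrier of 18.5 kcal/mol in the gas phase. Acetonitrile lowers the barrier by 0.6 kcal/mol in the conductor-like model and lowers it by 0.9 kcal/mol in SMD. Toluene lowers the barrier by 0.3 kcal/mol in the conductor-like model and lowers it by 0.4 kcal/mol in SMD: both count as about the same as in the gas phase. Acetonitrile and toluene leave the barrier about where the other does, 0.3 kcal/mol apart, both in the conductor-like model. The charges are IAO charges. The labelled atoms as drawn are the diene carbons C1, C7, C4 and C9 and the alkene carbons C8 and C3: C9-C8 forms, C1-C3 forms, C4-C7 rises to a double bond, C9-C4 drops to a single bond, C7-C1 drops to a single bond and C8-C3 drops to a single bond. At the transition state the labelled atoms bear about as much charge, signs aside, as at the reactant end of the path. Take 100 steps computed alike whose labelled atoms bear about as much charge, signs aside, at the transition state: acetonitrile in the conductor-like model lowers the barrier in 46 of them, leaves it about the same in 36 and raises it in 18; this step is among the 46 with the lower barrier; in SMD acetonitrile lowers this step's barrier.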